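Student: When somebody quotes the barrier of this rearrangement, which number do they mean?

Tutor: Start with the molecule itself, `c1cc([C:7]([CH2:6][O:2][CH:3]=[CH2:1])=[CH2:9])ccn1`. A pyridyl ring sits on C7. C7 also carries the methylene end C9 by a double bond and the methylene group C6 by a single bond. C6 is bonded to the ether oxygen O2, and O2 carries the vinyl group made of C3 and C1. The product is `c1cc([C:7](=[CH2:6])[CH2:9][CH2:1][CH:3]=[O:2])ccn1`. To get there, C1-C9 forms and O2-C6 breaks. C3-O2 rises to a double bond, giving an aldehyde, and C6-C7 rises to a double bond. C1-C3 drops to a single bond, and C7-C9 drops to a single bond. At the transition state the reacting atoms form a ring of six atoms, in a boat shape.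

How high does the saddle point lie, and how does the answer depend on the kind of energy that is quoted? A convention comes first: barriers are counted from the reactant at its lowest located minimum; unless something else is named they are given in electronic energy, in the gas phase, at ωB97M-V/def2-TZVP//B3LYP-D3(BJ)/def2-SVP. On that footing the climb comes out as a 34.6 kcal/mol barrier in electronic energy above the reactant at its lowest located minimum at ωB97M-V/def2-TZVP//B3LYP-D3(BJ)/def2-SVP in the gas phase.

Now walk through the kinds of energy one by one. With the vibrational ground state included, going from electronic energy to electronic energy with zero-point energy at B3LYP-D3(BJ)/def2-SVP in the gas phase lowers the barrier, counted from the reactant at its lowest located minimum, by 1.4 kcal/mol. What about the enthalpy? In the calculation, going from electronic energy to enthalpy at B3LYP-D3(BJ)/def2-SVP in the gas phase lowers the barrier, counted from the reactant at its lowest located minimum, by 1.8 kcal/mol. What does the free energy do? Here going from electronic energy to free energy (harmonic, 1 atm) at B3LYP-D3(BJ)/def2-SVP in the gas phase moves the barrier, counted from the reactant at its lowest located minimum, by 0.4 kcal/mol, which counts as about the same. The softest vibrations can be treated in another way, and then the calculation finds a 33.7 kcal/mol barrier in free energy (low modes after Grimme, 1 atm) above the reactant at its lowest located minimum at ωB97M-V/def2-TZVP//B3LYP-D3(BJ)/def2-SVP in the gas phase.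

One choice remains, the standard state. For dissolved species a free energy is conventionally referred to a concentration of one mole per litre, whereas for a gas it is referred to a pressure of one atmosphere. Quoted for the molar state, the same saddle point has a 34.2 kcal/mol barrier in free energy (harmonic, 1 M) above the reactant at its lowest located minimum at ωB97M-V/def2-TZVP//B3LYP-D3(BJ)/def2-SVP in the gas phase.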